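The drawing comes first: `N#Cc1ccc([N:4]=[N+:1]=[N-:3])cc1.C[C:2](C(=O)C(F)(F)F)=[CH2:5]>>C[C@:2]1(C(=O)C(F)(F)F)[N:3]=[N:1][N:4](c2ccc(C#N)cc2)[CH2:5]1`. N4 carries an aryl ring with a cyano group para to it. C2 carries a methyl group and a ketone carbonyl that bears a trifluoromethyl group, and C5 is a bare methylene end. Partner A is `N#Cc1ccc([N:4]=[N+:1]=[N-:3])cc1`, which bears N1, N3 and N4, and partner B is `[CH2:5]=[C:2](C)C(=O)C(F)(F)F`, which bears C2 and C5.

The step drawn here, read from left to right, is a 1,3-dipolar cycloaddition of an azide to an alkene.

Which bonds have to change? Two bonds form, N4-C5 and N3-C2, and they close a ring of five atoms in the product. C5-C2 drops to a single bond, and N4-N1 drops to a single bond as well.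

Which new bond should run ahead? The forecaster reasoned that C2 would be hard to reach, with a methyl and an acyl group on a carbon that becomes quaternary. It expected N3-C2 to stay long at the transition state. The forecaster thought that N4 could reach the open C5 easily, and that new bonding to nitrogen would build at the electron-poor methylene. It concluded that N4-C5 would be the more developed bond and noticeably shorter than N3-C2.

And the height of the climb? The cyano group on the azide and the cost at C2 should push the barrier up, while the electron-poor alkene and the relaxed s-trans arrangement should pull it down.

How long are the two forming bonds at the saddle point? The optimised structure has 2.03 Å for N4-C5 and 2.24 Å for N3-C2 at the transition state. The forecast of 2.15 Å for N4-C5 came out 0.12 Å too long, which counts as a hit. The forecast of 2.35 Å for N3-C2 came out 0.11 Å too long, which counts as a hit.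

How far has each bond come? By bond order is meant the Wiberg bond order in the IAO basis, by charge the IAO charge, at B3LYP-D3(BJ)/def2-SVP. The forming bonds show a bond order of 0.40 for N4-C5 at the transition state and a bond order of 0.30 for N3-C2. Within the partners, the same structure has a bond order of 1.43 for C5-C2 and a bond order of 1.36 for N4-N1. The blind forecast that N4-C5 would be further along than N3-C2 at the transition state has the numbers leaning in its favour: they put N4-C5 ahead, though not by enough on every measure for a firm call.

Where between reactant and product does this structure lie? On average the two forming bonds stand at 36% of their change in bond order at the transition state, and this is an early transition state. Is there an intermediate on the way? The path has a single stage, and the saddle point has a single imaginary frequency of 385i cm-1.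

Which partner gives electrons at this point? The calculation finds a net charge of 0.02 e on partner A at the transition state and a net charge of -0.02 e on partner B at the transition state.

What does it cost to get there? Unless something else is named, an energy here is an electronic energy at B3LYP-D3(BJ)/def2-TZVP on geometries from B3LYP-D3(BJ)/def2-SVP in the gas phase and a barrier is counted from the separated molecules. Each partner has to be bent into shape, and the electronic distortion energy of partner A at B3LYP-D3(BJ)/def2-SVP in the gas phase, 20.7 kcal/mol, is larger than that of partner B, 7.7 kcal/mol. Between the two bent partners there is an electronic interaction energy of -18.1 kcal/mol between the two distorted partners at the transition state at B3LYP-D3(BJ)/def2-SVP in the gas phase.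

How high is the barrier, then? The calculation gives a barrier of 15.2 kcal/mol at B3LYP-D3(BJ)/def2-TZVP//B3LYP-D3(BJ)/def2-SVP in the gas phase, in electronic energy, above the separated molecules. The blind forecast of 18.0 kcal/mol for the barrier in electronic energy above the separated molecules at B3LYP-D3(BJ)/def2-TZVP//B3LYP-D3(BJ)/def2-SVP in the gas phase came out 2.8 kcal/mol too high.

Where does the step end? The ring closes with a reaction energy of -16.7 kcal/mol at B3LYP-D3(BJ)/def2-TZVP//B3LYP-D3(BJ)/def2-SVP in the gas phase, in electronic energy, between the separate, relaxed molecules of the two sides. B3LYP-D3(BJ)/def2-TZVP puts this step's reaction energy too high: on the same geometries ωB97M-V/def2-TZVP gives -26.8 kcal/mol.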